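I look at the drawing first: `C[C:5]([CH:9]=[CH2:1])=[CH2:3].CC[C:6]#[C:7]C(=O)C(F)(F)F>>CC[C:6]1=[C:7](C(=O)C(F)(F)F)[CH2:3][C:5](C)=[CH:9][CH2:1]1`. C5 carries a methyl group, and C3 is the methylene end next to it. C1 is the other methylene end, bonded to C9. On the alkyne, C6 carries an ethyl group. C7 carries the ketone carbonyl, and that carbonyl carries a trifluoromethyl group.

Now the bonds. C1-C6 forms and C3-C7 forms, so a ring of six atoms closes. C9-C5 rises to a double bond. C1-C9 drops to a single bond. C5-C3 drops to a single bond. C6-C7 is drawn triple on one side and double on the other.

The step drawn here, read from left to right, is a Diels-Alder reaction with an alkyne as the dienophile. Turning an acyl group about its bond to the alkyne carbon can give more than one saddle point, and only one of them is given here, so its barrier is not shown to be the lowest; a check of eight reactions of amide, aldehyde, trifluoromethyl ketone and diester alkynes (b3lyp-d3bj with def2-svp, up to five starts each) found two to four, the two lowest about the same in height on six, close on two.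

What should the barrier be? The forecaster reasoned that the trifluoroacetyl group would make this alkyne a good electron-poor partner for a methyl-substituted diene. It expected a barrier below that of an unactivated alkyne. The forecaster thought that an alkyne would react less readily than the matching alkene, because its linear geometry must bend. The ethyl group on C6 should add some resistance at C1-C6. The diene should pay a small price for its s-cis form.

And the energy of the whole step? The forecaster argued that two pi bonds would turn into two new sigma bonds. It expected a ring built from an alkyne to lie strongly downhill, more so than one built from an alkene. The trifluoroacetyl group should stay in conjugation with the new ring double bond.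

I need an energy now. Unless something else is named, an energy here is an electronic energy at ωB97M-V/def2-TZVP on geometries from B3LYP-D3(BJ)/def2-SVP in the gas phase and a barrier is counted from the separated molecules. The calculation gives a barrier that comes to 19.1 kcal/mol above the separated molecules, in electronic energy at ωB97M-V/def2-TZVP//B3LYP-D3(BJ)/def2-SVP in the gas phase. The blind forecast of 20.0 kcal/mol for the barrier in electronic energy above the separated molecules at ωB97M-V/def2-TZVP//B3LYP-D3(BJ)/def2-SVP in the gas phase turned out 0.9 kcal/mol too high, which counts as a hit.

From where did I count that? From the separated molecules. The partners also form a complex at the reactant end of the path. That complex is a starting point too, and from it the saddle point has a barrier that comes to 22.9 kcal/mol above the complex of the two partners, in electronic energy at ωB97M-V/def2-TZVP//B3LYP-D3(BJ)/def2-SVP in the gas phase.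

I turn to the level of the geometries for the gap between the two zeros. Counted from the complex of the two partners the barrier in electronic energy at B3LYP-D3(BJ)/def2-SVP in the gas phase is 5.8 kcal/mol higher than counted from the separated molecules. The depth of the complex is no sharp number here: in a double-zeta basis close partners borrow each other's basis functions, and that lowers both the complex and the transition state by a few kcal/mol against the separated molecules.

Now I keep the structures fixed and change only the method. One set of structures, the saddle point and the minima on both sides as optimised at B3LYP-D3(BJ)/def2-SVP, gives a barrier in electronic energy above the separated molecules in the gas phase of 11.6 kcal/mol at B3LYP-D3(BJ)/def2-SVP, 17.0 kcal/mol at M06-2X/6-311+G(d,p), 15.5 kcal/mol at M06-2X/6-31G(d), 19.8 kcal/mol at ωB97X-D/def2-TZVP and 19.1 kcal/mol at ωB97M-V/def2-TZVP.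

I take the shifts one at a time, each from the geometry's own level. Going from B3LYP-D3(BJ)/def2-SVP to M06-2X/6-31G(d)//B3LYP-D3(BJ)/def2-SVP, in electronic energy in the gas phase, raises the barrier, counted from the separated molecules, by 3.9 kcal/mol. Next, going from B3LYP-D3(BJ)/def2-SVP to M06-2X/6-311+G(d,p)//B3LYP-D3(BJ)/def2-SVP, in electronic energy in the gas phase, raises the barrier, counted from the separated molecules, by 5.4 kcal/mol. Then going from B3LYP-D3(BJ)/def2-SVP to ωB97X-D/def2-TZVP//B3LYP-D3(BJ)/def2-SVP, in electronic energy in the gas phase, raises the barrier, counted from the separated molecules, by 8.2 kcal/mol.

Last comes the medium. The barrier, counted from the separated molecules, moves by 0.7 kcal/mol on the way from the gas phase into a conductor-like polarizable continuum model of acetonitrile, at B3LYP-D3(BJ)/def2-SVP, in electronic energy: the two values count as about the same. With the second model of that solvent, the barrier, counted from the separated molecules, moves by 0.7 kcal/mol on the way from the gas phase into the SMD (solvation model based on density) continuum model of acetonitrile, at B3LYP-D3(BJ)/def2-SVP, in electronic energy: the two values count as about the same. Then I try the other solvent. The barrier, counted from the separated molecules, moves by 0.3 kcal/mol on the way from the gas phase into a conductor-like polarizable continuum model of toluene, at B3LYP-D3(BJ)/def2-SVP, in electronic energy: the two values count as about the same. With its second model, the barrier, counted from the separated molecules, moves by 0.2 kcal/mol on the way from the gas phase into the SMD (solvation model based on density) continuum model of toluene, at B3LYP-D3(BJ)/def2-SVP, in electronic energy: the two values count as about the same.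

Where does the step lead? The path shows a reaction energy of -59.8 kcal/mol between the minima at the two ends of the path, in electronic energy at ωB97M-V/def2-TZVP//B3LYP-D3(BJ)/def2-SVP in the gas phase. Its ends also show a reaction energy of -60.8 kcal/mol between the minima at the two ends of the path, in electronic energy at B3LYP-D3(BJ)/def2-SVP in the gas phase. The two sides show a reaction energy of -63.8 kcal/mol between the separate, relaxed molecules of the two sides, in electronic energy at ωB97M-V/def2-TZVP//B3LYP-D3(BJ)/def2-SVP in the gas phase. The blind forecast of -45.0 kcal/mol for the reaction energy in electronic energy between the separate, relaxed molecules of the two sides at ωB97M-V/def2-TZVP//B3LYP-D3(BJ)/def2-SVP in the gas phase turned out 18.8 kcal/mol too high.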